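`C=CC[N+:8](=[CH2:4])[O-:9].CC(C)(C)[C:6]#[CH:1]`

In every member of this series the same nitrone, `C=CC[N+:8](=[CH2:4])[O-:9]`, meets a terminal alkyne. The nitrone carries an allyl group on N8. A methylene end, C4, is doubly bonded to that nitrogen, and O9 sits on it as well. The reacting ends of the nitrone are C4 and O9, with N8 between them. The alkyne has a hydrogen on C1 and the varied group on C6. The tert-butyl member serves as the drawn example: `C=CC[N+:8](=[CH2:4])[O-:9].CC(C)(C)[C:6]#[CH:1]>>C=CC[N:8]1[CH2:4][CH:1]=[C:6](C(C)(C)C)[O:9]1`. Two bonds form, C4-C1 and O9-C6, and the reacting atoms make a ring of five, closed through N8. C4-N8 drops to a single bond. In the drawn product C1 and C6 are joined by a double bond where the alkyne had a triple bond.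

The four partners are `[CH:1]#[C:6]C(C)(C)C`, `[CH:1]#[C:6]B(OC)OC`, `[CH:1]#[C:6][Si](C)(C)C` and `[CH:1]#[C:6]c1ccc(F)cc1`, in the order tert-butyl, dimethoxyboryl, trimethylsilyl and 4-fluorophenyl. All that differs sits directly on C6, the carbon that takes up O9. C1 bears hydrogen in all four, and the nitrone is the same throughout. Read by the atom bound to C6, the members fall into three sets: the tert-butyl and 4-fluorophenyl members attach through carbon, the dimethoxyboryl member through boron, and the trimethylsilyl member through silicon. A second grouping cuts across this one. The tert-butyl and trimethylsilyl groups each present a central atom with three methyl groups, the dimethoxyboryl group a boron with two methoxy groups, and the 4-fluorophenyl group a six-membered ring whose fluorine stands opposite the point of attachment. In each product the group stays on C6, in the ring next to O9.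

From these structures alone, one would look to the group on C6 for the order of the barriers. Its push or pull on the triple bond was thought to count, and the forecaster reasoned that the space it takes up around O9 would count as well. The forecaster reasoned that the filled orbital of the nitrone would engage an electron-poor alkyne more cheaply. The forecaster argued that the vacant orbital on boron would pull density out of the triple bond, and it judged that the dimethoxyboryl member would stand lowest. The forecaster thought that conjugation with the 4-fluorophenyl ring would help at C6 and would bring that member second. The trimethylsilyl group was thought to withdraw only weakly and to occupy the space where O9 must approach, and the forecaster expected that this member would be slower than the aryl case. The tert-butyl group was expected to push density into the triple bond and to take up as much space, and the forecaster reasoned that its barrier would be highest.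

Turning to energies, unless something else is named, an energy here is an electronic energy at ωB97M-V/def2-TZVP on geometries from B3LYP-D3(BJ)/def2-SVP in the gas phase and a barrier is counted from the separated molecules. The blind forecast that the barriers would rise in the order the dimethoxyboryl member, the 4-fluorophenyl member, the trimethylsilyl member and the tert-butyl member does not hold: in rising order of the barrier in electronic energy above the separated molecules at ωB97M-V/def2-TZVP//B3LYP-D3(BJ)/def2-SVP in the gas phase: the dimethoxyboryl member, 8.1 kcal/mol; the trimethylsilyl member, 11.0 kcal/mol, and the tert-butyl member, 11.1 kcal/mol, about the same; the 4-fluorophenyl member, 12.6 kcal/mol. The calculation finds a range of 4.5 kcal/mol between the lowest and the highest value of the barrier in electronic energy above the separated molecules at ωB97M-V/def2-TZVP//B3LYP-D3(BJ)/def2-SVP in the gas phase in the series.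

Which quantity goes with these barriers? The first candidate is the reaction energy between the two sides. In rising order of the reaction energy in electronic energy between the separate, relaxed molecules of the two sides at ωB97M-V/def2-TZVP//B3LYP-D3(BJ)/def2-SVP in the gas phase: the tert-butyl member, -53.1 kcal/mol, and the 4-fluorophenyl member, -52.4 kcal/mol, about the same; the dimethoxyboryl member, -46.2 kcal/mol; the trimethylsilyl member, -44.9 kcal/mol. Does the reaction energy go along with the barrier here? Among the four members, in three of the four pairs that differ in both, the lower barrier in electronic energy above the separated molecules at ωB97M-V/def2-TZVP//B3LYP-D3(BJ)/def2-SVP in the gas phase goes with the higher reaction energy between the separate, relaxed molecules of the two sides, in the other one with the lower; in one further pair the barrier differs though the reaction energy does not.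

Charges and bond orders come next, and the charges are IAO charges and the bond orders are of Wiberg's kind, in the IAO basis, at B3LYP-D3(BJ)/def2-SVP. C6 carries the varied group in each member. In rising order of the charge on C6 at the transition state: the trimethylsilyl member, -0.28 e; the dimethoxyboryl member, -0.11 e; the 4-fluorophenyl member, 0.02 e, and the tert-butyl member, 0.02 e, about the same. Does the charge on C6 go along with the barrier? Among the four members, in three of the four pairs that differ in both, the lower barrier in electronic energy above the separated molecules at ωB97M-V/def2-TZVP//B3LYP-D3(BJ)/def2-SVP in the gas phase goes with the more negative charge on C6 at the transition state, in the other one with the more positive; in one further pair the barrier differs though that charge does not. Elsewhere in the forming ring the calculation has -0.21 e on C1 at the transition state of the dimethoxyboryl member beside -0.28 e on C1 at the transition state of the tert-butyl member. The remaining two members have -0.21 e on C1 at the transition state of the trimethylsilyl member and -0.26 e on C1 at the transition state of the 4-fluorophenyl member.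

How far have the new bonds come at the transition state? The transition state is early in all four members. Take C4-C1. In rising order of the share of its change in bond order that C4-C1 has made at the transition state: the tert-butyl member, 35%, and the 4-fluorophenyl member, 36%, about the same; the trimethylsilyl member, 42%, and the dimethoxyboryl member, 44%, about the same. Turning to the other new bond, O9-C6 has made 25% of its change in bond order at the transition state of the tert-butyl member, and O9-C6 has made 25% of its change in bond order at the transition state of the trimethylsilyl member. For the other two members, O9-C6 has made 20% of its change in bond order at the transition state of the dimethoxyboryl member, and O9-C6 has made 24% of its change in bond order at the transition state of the 4-fluorophenyl member. The two forming bonds can also be set against each other directly. At the transition state of the dimethoxyboryl member, C4-C1 is further along than O9-C6, and at the transition state of the trimethylsilyl member, O9-C6 is less advanced than C4-C1.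

There remains the distance itself. In rising order of the length of C4-C1 at the transition state: the dimethoxyboryl member, 2.00 Å; the trimethylsilyl member, 2.04 Å; the 4-fluorophenyl member, 2.15 Å, and the tert-butyl member, 2.17 Å, about the same. Does the C4-C1 distance at the transition state go along with the barrier? Among the four members, in every pair that differs in both, the lower barrier in electronic energy above the separated molecules at ωB97M-V/def2-TZVP//B3LYP-D3(BJ)/def2-SVP in the gas phase goes with the shorter C4-C1 distance at the transition state; in one further pair the barrier differs though that distance does not.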